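The question is which bonds change in the step `C#C[C:4](=C)[N:5]=C.O=[C:1]=[NH:2]>>C#C[C:4](=C)[NH:2][C:1](=O)[N:5]=C`, and how its barrier reads between two kinds of calculation. C1-N5 and N2-C4 have to be made, C4-N5 has to be broken, and N2-C1 drops to a single bond. What is called its class here: steps of two public data sets, computed anew, whose bonds form, break and change in order between the same elements and in the same pattern as this one's. The reactant `C#C[C:4](=C)[N:5]=C` is an open molecule of five carbon atoms and one nitrogen atom, with no ring as drawn. C4 carries three partners: an ethynyl group, a methylene end joined by a double bond, and N5 joined by a single bond. N5 carries a second methylene end through a double bond. The bond to be broken, C4-N5, is thus a single bond joining two atoms that each carry a double bond to another partner. The reactant `[NH:2]=[C:1]=O` is isocyanic acid, with three heavy atoms: C1 carries a double bond to oxygen and a double bond to N2, and N2 carries one hydrogen. No atom of either reactant bears a formal charge. When C4-N5 breaks, the two atoms it joined take different partners: C4 takes N2, and N5 takes C1. The hydrogen stays on N2, and the ethynyl group and the methylene end on C4 stay as drawn, as does the double bond from C1 to oxygen. At the saddle point the reacting atoms C1, N2, C4 and N5 form a ring of four atoms. In the product `C#C[C:4](=C)[NH:2][C:1](=O)[N:5]=C`, C4 bears N2 as its new neighbour, N2 stands between C4 and C1 with its hydrogen, C1 bears the oxygen between N2 and N5, and N5 keeps its double bond to the methylene end. Geometries from B3LYP-D3(BJ)/def2-SVP; on them electronic energies in the gas phase, barriers from the separated molecules. From M06-2X/def2-TZVP to ωB97M-V/def2-TZVP this step's barrier goes from 52.8 kcal/mol to 51.1 kcal/mol: by -1.7 kcal/mol. Eight of ten of the 106 steps of its class computed alike show a move between -1.7 kcal/mol and 0.0 kcal/mol, with a median of -0.8 kcal/mol: this step lies at the lower edge of that span. For a next step of this class computed alike: add the class's median to the barrier at M06-2X/def2-TZVP and allow for 0.9 kcal/mol: in eight of ten or more of these steps the sum lay that near the barrier at ωB97M-V/def2-TZVP. On this step itself 52.8 kcal/mol with the median added gives 52.0 kcal/mol, 0.9 kcal/mol from the 51.1 kcal/mol at ωB97M-V/def2-TZVP: within that allowance; taken as it is, the barrier at M06-2X/def2-TZVP misses that at ωB97M-V/def2-TZVP by 1.7 kcal/mol; this step is itself among the 106 steps counted.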